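Let us start with what is drawn on the board: `c1(OC)c(O)ccc(/C=C/C(O)=C/C(=O)/C=C/c2c(=O)n(c3c(c2)cccc3)C[C:2]#[CH:1])c1.[N-:9]=[N+:5]=[N:6]C1CCCCC1>>c12c(n(c(c(/C=C/C(=O)/C=C(O)/C=C/c3ccc(c(OC)c3)O)c2)=O)C[c:2]2[cH:1][n:6]([n:5][n:9]2)C2CCCCC2)cccc1`. On the left stand the substrate and the cyclohexyl azide. The substrate carries a terminal alkyne: C1 bears the hydrogen, and C2 is joined to a methylene group on the ring nitrogen. A long unsaturated chain hangs on the same ring system, and we see it drawn unchanged on both sides of the arrow. In the azide, N6 bears the cyclohexyl ring, N5 sits in the middle, and N9 is the terminal nitrogen. On the right the two molecules have become one, joined through a new triazole ring. In that ring C1 is bonded to N6 and C2 is bonded to N9, and C1 keeps its hydrogen.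

This is a cycloaddition of an azide to a terminal alkyne that gives the 1,4-triazole.

Let us hear the forecast first. The forecaster had the drawings, the bonds that change, the method and what was asked, and no number. The forecaster reasoned that both new bonds form together, so one transition state should show two long partial bonds. The forecaster judged the alkyne unactivated, since it reasoned that the methylene group separates it from the ring and the chain. The barrier should therefore lie close to that of a simple alkyl azide with a similar alkyne. The forecaster thought the cost of distorting both partners would dominate, especially the bending of the azide. It reasoned that orbital interaction would repay that cost with only a modest gain. It expected a purely electronic barrier to lie below typical free energy barriers. A dispersion contact between the cyclohexyl ring and the substrate should lower it slightly further.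

For the geometry, the forecaster thought C1 unhindered, and it reasoned that N6 carries the larger share of the azide's highest occupied orbital. The forecaster expected C1-N6 to be the shorter forming bond at the saddle point, and it expected C2-N9 to be the longer one.

Now we turn to the calculation, and to how high the barrier stands. For everything that comes next, gas-phase electronic energy is meant, counted from the separate molecules. The structures and energies stem from OrbMol v2, which is a neural network potential. The potential stands in for ωB97M-V with def2-TZVPD. A small network trained on related steps at the potential's target DFT level corrected both geometries and energies. The calculation arrives at a barrier that comes to 17.7 kcal/mol. The blind guess of 20.5 kcal/mol for the barrier proved 2.8 kcal/mol too high. The barrier rests on one initial conformer.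

Across the whole arrow we write a reaction energy that comes to -80.2 kcal/mol, between the separated, relaxed molecules of the two sides.

Next come the bonds themselves. Bond orders (Wiberg) and charges come from GFN2-xTB. Between the alkyne carbons we read a C1-C2 bond order of 2.59 in the transition structure, and along the azide chain we read an N6-N5 bond order of 1.46 and an N5-N9 bond order of 2.12. The new contacts carry a C1-N6 bond order of 0.27 and a C2-N9 bond order of 0.24.

On the product side we note C1-N6 measuring 1.35 Å at the path's end and a C2-N9 distance of 1.36 Å at the product end of the path.

We finish with the saddle point itself. For the bond to the terminal carbon we write a C1-N6 distance of 2.08 Å at the saddle point. The forecast of 2.12 Å for C1-N6 was 0.04 Å too long. The remaining new bond shows a C2-N9 separation of 2.24 Å in the transition structure. The forecast of 2.24 Å for C2-N9 came out right to the printed digit.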